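`Br[c:2]1[cH:9][cH:7]o[cH:1]1.O=C[CH:5]=[CH2:3]`

Student: When somebody quotes the barrier of this cycloaddition, which number is meant?

Tutor: Look at the ring of six reacting atoms: C7, C9, C2 and C1 come from `Br[c:2]1[cH:9][cH:7]o[cH:1]1`, C5 and C3 come from `O=C[CH:5]=[CH2:3]`. C7-C3 forms and C1-C5 forms. C9-C2 rises to a double bond, while C7-C9, C2-C1 and C3-C5 each drop to a single bond. The product is `O=C[C@@H]1C[C@H]2C=C(Br)[C@@H]1O2`, reached through a saddle point with exo shape and an s-cis partner. That is one saddle point. How high does it stand, and above what? A convention has to come before any value: what follows is electronic energy at ωB97M-V/def2-TZVP on geometries from B3LYP-D3(BJ)/def2-SVP in the gas phase wherever nothing else is named, with each barrier counted from the separated molecules. Under it the computed climb is a barrier of 18.4 kcal/mol in electronic energy above the separated molecules at ωB97M-V/def2-TZVP//B3LYP-D3(BJ)/def2-SVP in the gas phase.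

Now we go through the kinds of energy in turn. The vibrations enter next, giving a barrier of 20.1 kcal/mol in electronic energy with zero-point energy above the separated molecules at ωB97M-V/def2-TZVP//B3LYP-D3(BJ)/def2-SVP in the gas phase. Thermal terms then lead to a barrier of 19.3 kcal/mol in enthalpy above the separated molecules at ωB97M-V/def2-TZVP//B3LYP-D3(BJ)/def2-SVP in the gas phase. What does free energy do? The calculation finds a barrier of 32.9 kcal/mol in free energy (harmonic, 1 atm) above the separated molecules at ωB97M-V/def2-TZVP//B3LYP-D3(BJ)/def2-SVP in the gas phase. This value treats every vibration as a harmonic oscillator. The treatment after Grimme instead places the entropy of each vibration between that of a harmonic oscillator and that of a free rotor, moving toward the rotor as the vibration gets softer, while zero-point energy and enthalpy stay harmonic. With it the same saddle point has a barrier of 33.3 kcal/mol in free energy (low modes after Grimme, 1 atm) above the separated molecules at ωB97M-V/def2-TZVP//B3LYP-D3(BJ)/def2-SVP in the gas phase. The standard state is still open. Changing it yields a barrier of 31.4 kcal/mol in free energy (low modes after Grimme, 1 M) above the separated molecules at ωB97M-V/def2-TZVP//B3LYP-D3(BJ)/def2-SVP in the gas phase.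

The remaining question is where the count starts. The two molecules can meet in a complex ahead of the saddle point, and that complex is a zero of its own. From there the optimised structures give a barrier of 20.9 kcal/mol in electronic energy above the complex of the two partners at ωB97M-V/def2-TZVP//B3LYP-D3(BJ)/def2-SVP in the gas phase.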